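`FC(F)(F)[C:9]#[N+:5][O-:3].O=C(C(F)(F)F)[C:4]1=[CH:1]CCC1`

Each reacting atom of this step can be placed from the drawing. In the first molecule, C9 carries a trifluoromethyl group and is joined to N5, which in turn carries O3; N5 bears the formal positive charge and O3 the formal negative one. In the second molecule, C1 and C4 are the two ends of a double bond inside a carbocycle of five atoms. C1 carries one hydrogen, whereas C4 carries a carbonyl group, and that carbonyl carbon bears a second trifluoromethyl group.

The reaction as drawn is `FC(F)(F)[C:9]#[N+:5][O-:3].O=C(C(F)(F)F)[C:4]1=[CH:1]CCC1>>O=C(C(F)(F)F)[C@@:4]12CCC[C@@H:1]1[C:9](C(F)(F)F)=[N:5][O:3]2`. As drawn, from left to right, this step is a 1,3-dipolar cycloaddition of a nitrile oxide to an alkene.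

The new bonds are C9-C1 and O3-C4, C9-N5 drops to a double bond, and C1-C4 drops to a single bond. The atoms C9, N5, O3, C4 and C1 then make up a new ring of five atoms, which shares C1-C4 with the carbocycle. In the saddle point considered here, the carbonyl group on C4 is s-cis, with its oxygen on the same side of its bond to C4 as the double bond C1-C4.

The drawing leaves the energies open. How high is the barrier of this saddle point? Does that figure stay put when the same geometries are treated by other methods? What does a continuum medium do to it? And where does the step end?

Here the level is ωB97M-V/def2-TZVP//B3LYP-D3(BJ)/def2-SVP in the gas phase, energies are told in electronic energy and a barrier is measured from the separated molecules, save where something else is named. On that convention, the step has a barrier that comes to 9.1 kcal/mol in electronic energy above the separated molecules at ωB97M-V/def2-TZVP//B3LYP-D3(BJ)/def2-SVP in the gas phase.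

The geometries can stay untouched while the method applied to them changes. With the saddle point and the minima on both sides kept as optimised at B3LYP-D3(BJ)/def2-SVP, the barrier in electronic energy above the separated molecules in the gas phase comes to 3.0 kcal/mol at B3LYP-D3(BJ)/def2-SVP, 10.6 kcal/mol at B3LYP/6-31G(d), 8.0 kcal/mol at B3LYP-D3(BJ)/def2-TZVP, 8.9 kcal/mol at ωB97X-D/6-311+G(d,p) and 9.1 kcal/mol at ωB97M-V/def2-TZVP.

Each of these values can also be set against the method that produced the geometries. Going from B3LYP-D3(BJ)/def2-SVP to B3LYP/6-31G(d)//B3LYP-D3(BJ)/def2-SVP, in electronic energy in the gas phase, raises the barrier, counted from the separated molecules, by 7.6 kcal/mol. In the same comparison, going from B3LYP-D3(BJ)/def2-SVP to B3LYP-D3(BJ)/def2-TZVP//B3LYP-D3(BJ)/def2-SVP, in electronic energy in the gas phase, raises the barrier, counted from the separated molecules, by 5.0 kcal/mol. Likewise, going from B3LYP-D3(BJ)/def2-SVP to ωB97X-D/6-311+G(d,p)//B3LYP-D3(BJ)/def2-SVP, in electronic energy in the gas phase, raises the barrier, counted from the separated molecules, by 5.9 kcal/mol.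

The continuum media come last, and three of them are available for this saddle point. The barrier, counted from the separated molecules, moves by 0.9 kcal/mol on the way from the gas phase into a conductor-like polarizable continuum model of acetonitrile, at B3LYP-D3(BJ)/def2-SVP, in electronic energy: the two values count as about the same. In the second case, the barrier, counted from the separated molecules, moves by 0.5 kcal/mol on the way from the gas phase into a conductor-like polarizable continuum model of toluene, at B3LYP-D3(BJ)/def2-SVP, in electronic energy: the two values count as about the same. Finally, the barrier, counted from the separated molecules, rises by 1.6 kcal/mol on the way from the gas phase into the SMD (solvation model based on density) continuum model of toluene, at B3LYP-D3(BJ)/def2-SVP, in electronic energy.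

The path ends at the bicyclic product `O=C(C(F)(F)F)[C@@:4]12CCC[C@@H:1]1[C:9](C(F)(F)F)=[N:5][O:3]2`, with O3 and the carbonyl group both on C4.

The step shows a -39.3 kcal/mol reaction energy in electronic energy between the minima at the two ends of the path at B3LYP-D3(BJ)/def2-SVP in the gas phase.

The step has a -49.5 kcal/mol reaction energy in electronic energy between the minima at the two ends of the path at ωB97M-V/def2-TZVP//B3LYP-D3(BJ)/def2-SVP in the gas phase.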